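`C=C(Cl)/[CH:8]=[CH:1]\[CH:7]=[CH:6]/[CH3:9]`

H9-C8 has to form and H9-C9 has to break, in this reaction: `C=C(Cl)/[CH:8]=[CH:1]\[CH:7]=[CH:6]/[CH3:9]>>C=C(Cl)[CH2:8]/[CH:1]=[CH:7]\[CH:6]=[CH2:9]`. The step drawn here, read from left to right, is a [1,5]-sigmatropic hydrogen shift. The reactant is an open chain of seven carbons with three conjugated double bonds. It runs from an unlabelled methylene end to the unlabelled carbon that bears the chlorine, and then on through C8, C1, C7 and C6 to C9. As drawn, the double bonds join the methylene end to the chlorine-bearing carbon, C8 to C1, and C7 to C6. C9 is a methyl group, and H9 is one of its three hydrogens. C8, the far end of the reacting stretch, bears one hydrogen and is joined directly to the chlorine-bearing carbon. C1, C7 and C6 each bear one hydrogen. Both labelled double bonds are drawn cis: the chlorine-bearing carbon and C7 across C8 and C1, then C1 and C9 across C7 and C6. In this step H9-C9 breaks and H9-C8 forms. C9-C6 rises to a double bond, and so does C7-C1. C6-C7 drops to a single bond, and so does C1-C8. The product has a new conjugated diene running from C1 through C7 and C6 to C9, with its C1-C7 double bond drawn cis. C9 is now a methylene end, and C8 is a methylene group that holds the former H9 and links the diene to the chlorine-bearing carbon. The chlorine stays on its carbon, and that carbon keeps its double bond to the unlabelled methylene end. Barriers from the reactant at its lowest located minimum, in electronic energy, in the gas phase, on geometries optimised at B3LYP-D3(BJ)/def2-SVP. The barrier of this step: 40.3 kcal/mol at B3LYP/def2-SVP; 37.5 kcal/mol at B3LYP-D3(BJ)/def2-SVP; the move, -2.8 kcal/mol. Of its class 502 steps are computed alike: for them that move has a median of -1.2 kcal/mol, and eight of ten lie between -2.9 kcal/mol and +0.6 kcal/mol: this step lies inside that span. For a next step of this class computed alike: add the class's median to the barrier at B3LYP/def2-SVP and allow for 1.8 kcal/mol: so near the sum came to the barrier at B3LYP-D3(BJ)/def2-SVP in eight of ten or more of these steps. Held against this step: the sum, 39.1 kcal/mol, lies 1.6 kcal/mol from the barrier at B3LYP-D3(BJ)/def2-SVP, 37.5 kcal/mol: inside the allowance.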